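Which bonds change when methanol meets this ketone, and what does the barrier of the step tell me about a further reaction?

Let us read the groups off the drawing: `[CH3:4][OH:8].COC[C:5](c1ccc(F)cc1)=[O:1]>>[CH2:4]=[O:8].COC[C@H:5](c1ccc(F)cc1)[OH:1]`. As drawn, from left to right, this step is an uncatalysed transfer of two hydrogens from an alcohol to a carbonyl group.

The alcohol is methanol, `[CH3:4][OH:8]`. Its carbon, C4, carries three hydrogens, H4 among them, and a single bond to O8. Beyond C4, O8 carries only H8. The reacting carbon and the reacting oxygen are directly bonded, and this molecule has no substituent other than hydrogen. The carbonyl partner is `COC[C:5](=[O:1])c1ccc(F)cc1`. Its carbonyl carbon, C5, is doubly bonded to O1 and carries two further groups. One is a benzene ring with a fluorine para to C5. The other is a methoxymethyl arm: a methylene group on C5 whose ether oxygen bears a methyl group, which places that oxygen two bonds from C5. As drawn, neither C5 nor O1 carries a hydrogen.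

Now the changes. Two bonds break, both in methanol: H4-C4 and O8-H8. Two bonds form, both on the ketone: H4-C5 and H8-O1. H4 passes from carbon to carbon, and H8 passes from oxygen to oxygen. Alongside these, C4-O8 rises to a double bond, and C5-O1 drops to a single bond. The benzene ring, the fluorine and the methoxymethyl arm take part in none of these changes: all of them lie among the six atoms C4, O8, C5, O1, H8 and H4.

What is new in the products is this: methanol has become formaldehyde, `[CH2:4]=[O:8]`, and the ketone a secondary alcohol, `COC[C@@H:5]([OH:1])c1ccc(F)cc1`, in which C5 bears the former H4 and a hydroxyl group, O1 with the former H8. C5 now has four different groups, and the drawing gives it one configuration.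

In this class two molecules meet at the saddle point; level, geometries and harmonic frequencies: B3LYP-D3(BJ)/def2-SVP; ideal gases, 298.15 K, 1 atm each; barriers count from the separated molecules. Added here are the changes in zero-point energy and thermal enthalpy and the entropy term, which is minus the temperature times the change in entropy. This reaction's barrier: 22.9 kcal/mol in electronic energy, 31.4 kcal/mol in free energy; the correction is +8.5 kcal/mol. Two molecules become one unit at the saddle point, so free motion turns into vibration: the entropy term alone comes to +12.4 kcal/mol. 91 reactions of the class are counted: their median correction is +9.7 kcal/mol, and four of five run from +8.9 kcal/mol to +10.4 kcal/mol; here it lies under that range. A margin of 0.8 kcal/mol around the electronic barrier plus 9.7 kcal/mol took in at least four in five of these reactions: keep it for a further reaction. Here: 32.6 kcal/mol by the sum, 31.4 kcal/mol by the calculation: 1.2 kcal/mol apart, outside the margin. B3LYP-D3(BJ)/def2-SVP puts this step's electronic barrier too low: on the same geometries ωB97M-V/def2-TZVP gives 31.7 kcal/mol.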